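In `CO[C:1]1=[CH:10][CH2:5][CH2:6][CH:13]=[C:7]1C.Cl[C:4]#[CH:8]>>CO[c:1]1[cH:10][cH:5][cH:6][cH:13][c:7]1C.Cl[CH:4]=[CH2:8]` the bonds to be made are H5-C8 and H6-C4, and the bonds to be broken are H5-C5 and C6-H6. As drawn, from left to right, this step is a transfer of two hydrogens from a cyclohexadiene to an alkyne, drawn as one step. The ring partner, `CO[C:1]1=[CH:10][CH2:5][CH2:6][CH:13]=[C:7]1C`, is a ring of six carbons with two double bonds, C1-C10 and C13-C7, and C1 and C7 are bonded to each other. A methoxy group stands on C1 and a methyl group on C7. C5 and C6 are neighbouring ring carbons, each a methylene carbon with two hydrogens; H5 is one of the pair on C5, and H6 is one of the pair on C6. The other partner, `[CH:8]#[C:4]Cl`, is chloroethyne, with a triple bond between C8 and C4, chlorine on C4 and one hydrogen on C8. H5 ends up on C8 and the former H6 on C4. What is new in `CO[c:1]1[cH:10][cH:5][cH:6][cH:13][c:7]1C` is the benzene ring, with one hydrogen each on C5 and C6. What is new in `[CH2:8]=[CH:4]Cl`, chloroethene, is the double bond C8-C4, with chlorine and the former H6 on C4, and H5 and the original hydrogen on C8. Barriers from the separated molecules, in electronic energy, in the gas phase, on geometries optimised at B3LYP-D3(BJ)/def2-SVP. This step's barrier reads 27.4 kcal/mol at B3LYP/def2-SVP and 22.2 kcal/mol at B3LYP-D3(BJ)/def2-SVP, a move by -5.2 kcal/mol. In its class 46 steps are computed alike, median move -5.3 kcal/mol; the middle eight tenths reach from -6.9 kcal/mol to -4.4 kcal/mol: this step lies inside that span. For a next step of this class computed alike, add the class's median to its barrier at B3LYP/def2-SVP and allow 1.6 kcal/mol either way for the barrier at B3LYP-D3(BJ)/def2-SVP: in the class itself that held for eight of ten or more of the steps. Left as it stands, this step's 27.4 kcal/mol at B3LYP/def2-SVP lies 5.2 kcal/mol from its barrier at B3LYP-D3(BJ)/def2-SVP; the median puts the sum at 22.1 kcal/mol, a distance of 0.1 kcal/mol: within the allowance. This step is not among the 46 steps counted. On the same geometries the more reliable ωB97M-V/def2-TZVP gives this step a barrier of 33.1 kcal/mol.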